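`C[C:2](C)([OH:5])[C@H:4](C)[O:7]O`

How far apart do two kinds of calculation put the barrier of this oxygen swap, and what do I allow for on a next step of its kind?

Let us begin with the groups on the two neighbouring carbons, C2 and C4, in the reaction as drawn: `C[C:2](C)([OH:5])[C@H:4](C)[O:7]O>>C[C:2](C)([O:7]O)[C@@H:4](C)[OH:5]`. In this step two carbon-oxygen bonds form and two carbon-oxygen bonds break; the steps of its class, steps that start from one molecule, taken from two public data sets and computed anew, all share this pattern of bonds between the same elements. For the class it counts which bonds change and which of them share an atom, nothing else in the molecule; no member has more than 9 non-hydrogen atoms.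

The reactant is one open-chain molecule, a tertiary alcohol and a secondary hydroperoxide on adjacent carbons. C2 bears two methyl groups and the hydroxyl oxygen O5. C4, bonded directly to C2, bears one methyl group, one hydrogen and the hydroperoxy group, attached through its inner oxygen O7. C4 is the one stereocentre of the molecule. The two oxygens exchange carbons: at C2, C2-O5 breaks and C2-O7 forms; at C4, C4-O7 breaks and C4-O5 forms. At the saddle point the reacting atoms form a ring of four atoms. The product is a secondary alcohol and a tertiary hydroperoxide: C2 now bears the hydroperoxy group through O7, C4 now bears the hydroxyl group through O5, and the arrangement at C4 is drawn inverted.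

Geometries from B3LYP-D3(BJ)/def2-SVP; on them electronic energies in the gas phase, barriers from the minimum at the reactant end of the path. The barrier of this step: 84.4 kcal/mol at M06-2X/def2-TZVP; 78.3 kcal/mol at ωB97M-V/def2-TZVP; the move, -6.1 kcal/mol. The 127 steps of its class computed alike show -5.4 kcal/mol in the median for that change, eight of ten between -6.3 kcal/mol and -3.8 kcal/mol: this step lies inside that span. A next step of this class computed alike: its barrier at M06-2X/def2-TZVP plus the class's median, give or take 1.6 kcal/mol, is what to expect at ωB97M-V/def2-TZVP: it held in eight of ten or more of these steps. With nothing added this step's barriers at M06-2X/def2-TZVP and at ωB97M-V/def2-TZVP lie 6.1 kcal/mol apart; once the median is added the distance is 0.7 kcal/mol (the sum: 79.0 kcal/mol): within the allowance. This step belongs to the 127 steps counted.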